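The bonds to be made and broken stand in the drawing: `[CH:8]#[N+:7][S-:6].c1coc([C:1]2=[CH:9]CCCC2)n1>>c1coc([C@@:1]23CCCC[C@@H:9]2[S:6][N:7]=[CH:8]3)n1`. As drawn, from left to right, this step is a 1,3-dipolar cycloaddition of a nitrile sulfide to an alkene. Two bonds must be made, C8-C1 and S6-C9, and none breaks outright. One partner, `[CH:8]#[N+:7][S-:6]`, is the nitrile sulfide: a chain of three atoms, with the negative charge drawn on S6, the positive charge on N7, a triple bond C8-N7 and one hydrogen on C8. The other partner, `[CH:9]1=[C:1](c2ncco2)CCCC1`, is a cyclohexene whose ring double bond runs from C1 to C9. C1 carries an oxazole ring, joined through the ring carbon that lies between oxygen and nitrogen, and C9 carries one hydrogen. C1-C9 drops to a single bond, and C8-N7 ends as the double bond of the product, `[CH:8]1=[N:7][S:6][C@H:9]2CCCC[C@@:1]12c1ncco1`. The formal charges are gone in that product, which has a five-membered ring of C1, C8, N7, S6 and C9, fused to the six-membered carbon ring along C1-C9. C1 now has four carbon neighbours: C8, C9, a ring methylene and the oxazole carbon. C9 now has sulfur, hydrogen and two carbon neighbours, and both C1 and C9 are drawn as stereocentres. The structures are the gas-phase ones throughout, and a solvent model is laid on them in single-point calculations; every barrier here is an electronic energy at B3LYP-D3(BJ)/def2-SVP; barriers are heights above the separated molecules. The barrier of this step is 6.9 kcal/mol in the gas phase, 8.4 kcal/mol in a conductor-like polarizable continuum model of toluene, and the shift is +1.5 kcal/mol. Looking at all 570 counted steps of this class, eight of ten shifts lie from +0.9 kcal/mol to +2.3 kcal/mol, around a median of +1.4 kcal/mol; this step, itself counted, lies within that span. If a further step of this class is in question, its barrier in the gas phase plus 1.4 kcal/mol stands for the one in the conductor-like model of toluene, plus or minus 0.9 kcal/mol, the span's greatest distance from the median; the margin is as wide as the shift scatters in the class and says nothing of a model's accuracy; at 0.9 kcal/mol the margin is over half of the median's 1.4 kcal/mol: the rule says which way the barrier shifts rather than how far. With this step's own numbers the rule reads 6.9 kcal/mol plus 1.4 kcal/mol, or 8.3 kcal/mol; in the conductor-like model of toluene the calculation finds 8.4 kcal/mol, a distance of 0.1 kcal/mol, inside the margin; the barrier in the gas phase, left as it is, lies 1.5 kcal/mol from the value computed in the conductor-like model of toluene.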